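`c1ccc([C:9]([CH:5]=[C:2]=[O:3])=[O:4])cc1.FC(F)(F)[C:1]#[CH:7]`

Bonds to make: O4-C7 and C2-C1; bonds to break outright: none, in this reaction as drawn: `c1ccc([C:9]([CH:5]=[C:2]=[O:3])=[O:4])cc1.FC(F)(F)[C:1]#[CH:7]>>FC(F)(F)[c:1]1[c:2](=[O:3])[cH:5][c:9](-c2ccccc2)[o:4][cH:7]1`. The step drawn here, read from left to right, is a [4+2] cycloaddition of an alpha-oxoketene with an alkyne to a 4H-pyran-4-one.

Taking the partners one at a time. In the alpha-oxoketene `[O:3]=[C:2]=[CH:5][C:9](=[O:4])c1ccccc1`, a phenyl ring stands on C9, C9 is doubly bonded to the ketone oxygen O4 and singly bonded to C5, C5 bears one hydrogen and is doubly bonded to C2, and C2 is doubly bonded to the ketene oxygen O3. The atoms that take part in the new ring are O4, C9, C5 and C2 from this molecule, with O3 hanging off the C2 end. The alkyne `[CH:7]#[C:1]C(F)(F)F` is a terminal one: C7 bears a hydrogen, C1 bears the trifluoromethyl group, and C7-C1 is the triple bond.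

The pairing as drawn joins the ketone oxygen O4 to the hydrogen-bearing C7, and the ketene carbon C2 to C1, the carbon with the trifluoromethyl group. O4-C7 forms as a new carbon-oxygen bond, and C2-C1 forms as a new carbon-carbon bond. Within the old oxoketene chain, O4-C9 drops to a single bond, C9-C5 rises to a double bond, and C5-C2 drops to a single bond. In the alkyne part, C7-C1 drops from a triple to a double bond. The phenyl ring and the trifluoromethyl group take part in none of the changing bonds. New in the product is a six-membered ring with O4 as its ring oxygen, and C2, bearing O3, now lies between C5 and C1.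

Barriers from the separated molecules, in electronic energy, in the gas phase, on geometries optimised at B3LYP-D3(BJ)/def2-SVP. This step's barrier is 14.0 kcal/mol at B3LYP-D3(BJ)/def2-SVP and 18.2 kcal/mol at B3LYP-D3(BJ)/def2-TZVP: it moves by +4.2 kcal/mol. That move has a median of +3.4 kcal/mol in its class (47 steps computed alike) and runs from +2.9 kcal/mol to +4.1 kcal/mol in eight of ten: this step lies over the upper end of that span. For a next step of this class computed alike: add the class's median to the barrier at B3LYP-D3(BJ)/def2-SVP and allow for 0.7 kcal/mol: so near the sum came to the barrier at B3LYP-D3(BJ)/def2-TZVP in eight of ten or more of these steps. This step's own sum, 17.4 kcal/mol, misses its barrier at B3LYP-D3(BJ)/def2-TZVP by 0.8 kcal/mol: more than the allowance.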